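The bonds to be made in `C[C:2](F)=[C:4]=O.FC(F)[CH:3]=[O:5]>>C[C@:2]1(F)[C:4](=O)[O:5][C@H:3]1C(F)F` are C2-C3 and C4-O5. No pair of atoms comes apart: C2-C4 drops to a single bond and C3-O5 drops to a single bond. On the left stands the ketene `C[C:2](F)=[C:4]=O`. Its C2 carries a methyl group and a fluorine atom and is doubly bonded to C4, and C4 is also doubly bonded to an unlabelled oxygen atom. C4 therefore has two double bonds and no further substituent. The second molecule is the aldehyde `[O:5]=[CH:3]C(F)F`: C3 carries one hydrogen atom and a difluoromethyl group and is doubly bonded to O5. Following the new connections atom by atom gives the product. C2 joins C3, C3 stays joined to O5, O5 joins C4, and C4 stays joined to C2, so a ring of four atoms closes. This ring is the beta-lactone `C[C@:2]1(F)[C:4](=O)[O:5][C@H:3]1C(F)F`. The unlabelled oxygen atom stands outside the ring as the carbonyl oxygen on C4, and O5 is the ring oxygen of the ester. Counting neighbours gives the same account: C2 goes from three to four, C3 from three to four, C4 from two to three, and O5 from one to two. C2 now bears methyl, fluorine, C3 and C4, and C3 bears hydrogen, difluoromethyl, C2 and O5, so both are stereocentres in the drawn product. No atom leaves: every atom of the ketene and the aldehyde appears in the ring compound. All of this is a single step, with one saddle point between the complex of the two molecules and the ring. How high does that saddle point stand above the complex?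

Each number in a solvent rests on single points at the gas-phase geometries, in electronic energy at B3LYP-D3(BJ)/def2-SVP, and is set against the gas phase; the barrier is counted from the complex of the two partners; up to 0.5 kcal/mol counts as about the same. The calculation finds a barrier of 20.7 kcal/mol in the gas phase for this step. Acetonitrile lowers the barrier by 0.1 kcal/mol in the conductor-like model and lowers it by 0.3 kcal/mol in SMD: both count as about the same as in the gas phase. Toluene leaves the barrier unchanged to the tenth of a kcal/mol in the conductor-like model and lowers it by 0.2 kcal/mol in SMD: both count as about the same as in the gas phase. Between the two solvents in the conductor-like model the barrier differs by 0.1 kcal/mol, which counts as about the same. The charges are IAO charges. The labelled atoms are, as drawn, C2 and C4 of the ketene and C3 and O5 of the aldehyde; at them C2-C3 and C4-O5 form, and C2-C4 and C3-O5 each drop to a single bond. At the transition state the labelled atoms bear about as much charge, signs aside, as at the reactant end of the path. In every 100 steps computed alike whose labelled atoms bear about as much charge, signs aside, at the transition state, acetonitrile in the conductor-like model lowers the barrier in 51, raises it in 16 and leaves it about the same in 33: this step belongs to the 33 with about the same barrier; in SMD acetonitrile leaves this step's barrier about the same.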